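Start with what sits on the reacting atoms in `O=C(C(F)(F)F)[C@@H:4]1[CH2:2][C:3](=O)[O:9]1>>O=[C:3]=[O:9].O=C(C(F)(F)F)[CH:4]=[CH2:2]`: C4 carries one hydrogen and a ketone carbonyl whose far side bears a trifluoromethyl group, C2 carries two hydrogens, and C3 carries a doubly bonded oxygen. The step drawn here, read from left to right, is a loss of carbon dioxide from a beta-lactone ([2+2] cycloreversion to an alkene). The reactant `O=[C:3]1[CH2:2][C@@H:4](C(=O)C(F)(F)F)[O:9]1` has a four-membered ring in which C4 is bonded to C2 and O9, and C3 is bonded to C2 and O9. The ketone side chain therefore stands on the ring carbon that bears the ring oxygen, and the methylene carbon C2 lies next to the ring carbonyl carbon C3. C4 is the one stereocentre drawn in the reactant. Two bonds break: C2-C3 and C4-O9. One product is `O=[C:3]=[O:9]`, made up of C3, its carbonyl oxygen and O9, and in it O9-C3 rises to a double bond. The other product is `[CH2:2]=[CH:4]C(=O)C(F)(F)F`, where C2-C4 rises to a double bond. C2 is the methylene end of that alkene, C4 is the alkene carbon joined to the ketone carbonyl, and this product has no stereocentre. The geometries are those optimised in the gas phase, and a solvent model enters by single-point energies on them; every barrier here is an electronic energy at B3LYP-D3(BJ)/def2-SVP; each barrier stands above the reactant at its lowest located minimum. This step's barrier stands at 39.3 kcal/mol in the gas phase and at 39.8 kcal/mol in a conductor-like polarizable continuum model of toluene; the shift with the change of medium is +0.5 kcal/mol. Across the 172 steps counted in this class, the barrier shifts by a median of -2.1 kcal/mol, in eight of ten steps by -3.5 kcal/mol to -0.3 kcal/mol; this step, itself counted, lies above that span. If a further step of this class is in question, the estimate of the barrier in the conductor-like model of toluene is the value in the gas phase less 2.1 kcal/mol; the margin on that is 1.8 kcal/mol, the farthest that the span runs from its median; such a margin leaves the continuum model's own error aside; at 1.8 kcal/mol the margin is over half of the median's 2.1 kcal/mol: the rule says which way the barrier shifts rather than how far. On the present step 39.3 kcal/mol less 2.1 kcal/mol comes out at 37.2 kcal/mol, and the calculation in the conductor-like model of toluene has 39.8 kcal/mol, a distance of 2.6 kcal/mol, outside the margin; the barrier in the gas phase, left as it is, lies 0.5 kcal/mol from the value computed in the conductor-like model of toluene: nearer than the rule's estimate.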